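`C/[CH:2]=[CH:5]/[CH:3]=[CH2:1].CCC[CH:6]=[O:9]`

A methyl group sits on C2 of the diene `C/[CH:2]=[CH:5]/[CH:3]=[CH2:1]`, and C1 at the other end is a bare methylene end. The aldehyde `CCC[CH:6]=[O:9]` bears a propyl group on its carbonyl carbon C6, and the aldehyde `FC(F)[CH:6]=[O:9]` bears a difluoromethyl group on the same atom. That is the one change, and it sits directly on an atom that gains a bond.

For the propyl member the reaction runs `C/[CH:2]=[CH:5]/[CH:3]=[CH2:1].CCC[CH:6]=[O:9]>>CCC[C@H:6]1[CH2:1][CH:3]=[CH:5][C@@H:2](C)[O:9]1`. C1-C6 and C2-O9 form, so a ring of six atoms closes in the product. C6-O9 drops to a single bond, C3-C5 rises to a double bond, and C1-C3 and C5-C2 drop to single bonds.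

What should the new group do to the barrier? The forecaster reasoned that the carbonyl would be the electron-poor partner. It reasoned that the barrier would hang on how low the empty orbital of the carbonyl lies and how electrophilic C6 is. A propyl group should be a weak donor that slightly raises this orbital. The two fluorines should pull electron density strongly by induction and make C6 markedly more electrophilic. The forecaster concluded that the difluoromethyl member would have a clearly lower barrier, and it also guessed the size of the gap.

Energies are given in electronic energy at ωB97M-V/def2-TZVP//B3LYP-D3(BJ)/def2-SVP in the gas phase and a barrier is counted from the separated molecules, unless something else is named. The blind forecast that the difluoromethyl member would have the lower barrier holds: the barrier in electronic energy above the separated molecules at ωB97M-V/def2-TZVP//B3LYP-D3(BJ)/def2-SVP in the gas phase for the difluoromethyl member, 15.9 kcal/mol, is lower than that for the propyl member, 23.8 kcal/mol. Between the two members, the barrier in electronic energy above the separated molecules at ωB97M-V/def2-TZVP//B3LYP-D3(BJ)/def2-SVP in the gas phase of the propyl member lies 7.9 kcal/mol above that of the difluoromethyl member. On the size of the gap, the blind forecast of 5.0 kcal/mol for the gap by which the difluoromethyl member would lie below the other, both barriers taken in electronic energy above the separated molecules at ωB97M-V/def2-TZVP//B3LYP-D3(BJ)/def2-SVP in the gas phase, came out 2.9 kcal/mol too small.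

What has become of the bonds at the transition state? By bond order is meant the Wiberg bond order in the IAO basis, at B3LYP-D3(BJ)/def2-SVP. In each member the reacting atoms form a ring of six atoms in an endo transition state.

The group stands on C6. The bond to look at next is C1-C6, which joins that atom to the diene. The optimised structures have 2.01 Å for C1-C6 and 2.07 Å for C2-O9 at the transition state of the propyl member, and 1.99 Å for C1-C6 and 2.16 Å for C2-O9 at the transition state of the difluoromethyl member. The two members are about the same in the C1-C6 distance and the mean share of their change in bond order that the two forming bonds have made, all at the transition state.

Then comes C2-O9, at the oxygen of the carbonyl. C2-O9 at the transition state of the difluoromethyl member, 2.16 Å, is longer than that bond at the transition state of the propyl member, 2.07 Å.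

Which of the two bonds has come further in each member? At the transition state of the propyl member, C1-C6 is further along than C2-O9, and at the transition state of the difluoromethyl member, C1-C6 is further along than C2-O9.

How evenly do the two bonds form? The synchronicity at the transition state of the difluoromethyl member, 0.75, is smaller than that at the transition state of the propyl member, 0.82.

Where does the step end? The product of the propyl member is `CCC[C@H]1CC=C[C@@H](C)O1`, and that of the difluoromethyl member is `C[C@H]1C=CC[C@@H](C(F)F)O1`. The reaction energy in electronic energy between the separate, relaxed molecules of the two sides at ωB97M-V/def2-TZVP//B3LYP-D3(BJ)/def2-SVP in the gas phase for the propyl member, -28.0 kcal/mol, is higher than that for the difluoromethyl member, -35.2 kcal/mol.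

Does the C2-O9 distance at the transition state go along with the barrier in this pair?

In this pair the lower barrier in electronic energy above the separated molecules at ωB97M-V/def2-TZVP//B3LYP-D3(BJ)/def2-SVP in the gas phase goes with the longer C2-O9 distance at the transition state.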